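Student: What happens when these two molecules meet, and how high is the way to the ring?

Tutor: Which of the two new ring bonds has come further at the top of the path? Let us start from the drawing: `c1ccc([N-:7][N+:6]#[CH:4])cc1.CCS(=O)(=O)[C:5]#[N:1]>>CCS(=O)(=O)[c:5]1[n:7](-c2ccccc2)[n:6][cH:4][n:1]1`. The step drawn here, read from left to right, is a 1,3-dipolar cycloaddition of a nitrile imine to a cyano group. Partner A is `[CH:4]#[N+:6][N-:7]c1ccccc1`, which bears C4, N6 and N7, and partner B is `CCS(=O)(=O)[C:5]#[N:1]`, which bears N1 and C5.

Read the atoms off the structures. In partner A, C4 carries a hydrogen and is drawn triple-bonded to N6, N6 is joined to N7, and N7 carries the phenyl ring and the negative formal charge. In partner B, C5 carries the ethylsulfonyl group and is drawn triple-bonded to N1. Two bonds have to form: C4-N1 and N7-C5. The product holds a five-membered ring. C4-N6 and N1-C5 remain as ring bonds, and no bond breaks outright. The atom with the phenyl ring and the atom with the sulfonyl group end up as neighbours.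

Several things are open. How far apart are the reacting atoms at the saddle point? Do the two new bonds grow at the same pace? Which partner gives up electrons? What does it cost to bend each partner into shape?

The optimised structure has 2.28 Å for C4-N1 and 2.20 Å for N7-C5 at the transition state. The charges are IAO charges and the bond orders are of Wiberg's kind, in the IAO basis, at B3LYP-D3(BJ)/def2-SVP. The forming pair shows C4-N1 with a bond order of 0.21 at the transition state and N7-C5 with a bond order of 0.24. The drawn triple bonds show C4-N6 with a bond order of 2.16 and N1-C5 with a bond order of 2.62. Now the opening question can be answered: at the transition state, N7-C5 and C4-N1 are about equally far along. The two forming bonds have made 16% of their change in bond order on average at the transition state. This is an early transition state, and the path runs in one stage.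

Now the flow of charge: partner A has given up 0.15 e of charge at the transition state, and partner B has taken up 0.15 e of charge at the transition state.

Next come the energies. The setting, unless another is named: electronic energy, ωB97M-V/def2-TZVP//B3LYP-D3(BJ)/def2-SVP, the gas phase, with a barrier measured from the separated molecules. Which pairing of frontier orbitals lies closer? The gap from the HOMO of partner A to the LUMO of partner B at B3LYP-D3(BJ)/def2-SVP, 4.7 eV, is smaller than the gap from the HOMO of partner B to the LUMO of partner A at B3LYP-D3(BJ)/def2-SVP, 7.6 eV. And the cost of bending? The electronic distortion energy of partner B at B3LYP-D3(BJ)/def2-SVP in the gas phase, 4.3 kcal/mol, is smaller than that of partner A, 10.5 kcal/mol. For the bent pair, the calculation finds an electronic interaction energy of -18.5 kcal/mol between the two distorted partners at the transition state at B3LYP-D3(BJ)/def2-SVP in the gas phase.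

How high is the climb? The calculation gives a barrier that comes to 2.3 kcal/mol above the separated molecules, in electronic energy at ωB97M-V/def2-TZVP//B3LYP-D3(BJ)/def2-SVP in the gas phase. And where does the step end? It ends at a reaction energy of -90.8 kcal/mol between the separate, relaxed molecules of the two sides, in electronic energy at ωB97M-V/def2-TZVP//B3LYP-D3(BJ)/def2-SVP in the gas phase.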